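Let us begin with what the forecaster had on the desk: the structures, the bonds that change, the level, the medium and the question. Of the calculation it had no number at all, and for the next few minutes you stand in the same position. Here is the reaction as drawn: `Clc1cccc([C@@H:8]([F:7])[CH2:3][SiH3:2])c1>>[F:7][SiH3:2].Clc1cccc([CH:8]=[CH2:3])c1`.

What can you read off it? On the left, C8 carries F7 and an aryl ring with a chlorine in the meta position, and C3 links C8 to the silyl group at Si2. On the right, F7 sits on Si2 in a small separate molecule, and the aryl ring keeps an alkene. So Si2-F7 forms, Si2-C3 breaks, C8-F7 breaks and C3-C8 rises to a double bond. The step drawn here, read from left to right, is a four-centre beta-elimination of a 2-substituted ethylsilane.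

What would you conclude from the drawing alone? The forecaster pictured the fluorine moving over to silicon in one motion. It reasoned that the silyl group on C3 would stabilise positive character developing at C8. It expected the aryl ring to add to that stabilisation by conjugation, and it judged the effect of the meta chlorine to be small and slightly unfavourable. It thought the strong silicon-fluorine bond and the conjugated alkene should supply the driving force. It reasoned that no solvent would help the separating charges, so the barrier should feel that lack even in a step with a strong driving force. For the geometry, it expected C8-F7 to be stretched well beyond a normal length. It expected Si2-F7 to be still longer than in the product, and both should sit near one intermediate distance. It concluded that bond making and bond breaking would stand level with each other, so the transition state should sit in the middle of the path.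

Now you may look at the numbers. How high is the climb? What follows is electronic energy at ωB97M-V/def2-TZVP on geometries from B3LYP-D3(BJ)/def2-SVP in the gas phase, with each barrier counted from the minimum at the reactant end of the path, wherever nothing else is named. The calculation gives a 30.1 kcal/mol barrier above the minimum at the reactant end of the path, in electronic energy at ωB97M-V/def2-TZVP//B3LYP-D3(BJ)/def2-SVP in the gas phase. The blind forecast of 30.0 kcal/mol for the barrier in electronic energy above the minimum at the reactant end of the path at ωB97M-V/def2-TZVP//B3LYP-D3(BJ)/def2-SVP in the gas phase came out 0.1 kcal/mol too low, which counts as a hit. For the step as a whole, the path ends at a reaction energy of -18.5 kcal/mol between the minima at the two ends of the path, in electronic energy at ωB97M-V/def2-TZVP//B3LYP-D3(BJ)/def2-SVP in the gas phase.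

Next, the geometry, one bond at a time, with the departing fluorine to start. The optimised structures show a C8-F7 distance of 1.39 Å at the reactant end of the path and a C8-F7 distance of 1.93 Å at the transition state. The forecast of 1.95 Å for C8-F7 came out 0.02 Å too long, which counts as a hit. On the silicon side, the computed structures have an Si2-F7 distance of 1.63 Å at the product end of the path and an Si2-F7 distance of 1.88 Å at the transition state. The forecast of 1.95 Å for Si2-F7 came out 0.07 Å too long, which counts as a hit. And the bond that holds the silyl group to the chain? Here you find an Si2-C3 distance of 1.90 Å at the reactant end of the path and an Si2-C3 distance of 2.07 Å at the transition state.

What moves as the molecule crosses the top? The saddle point carries a single imaginary frequency of 454i cm-1. C8-F7 makes up 62% of the stretching of the three forming and breaking bonds in the imaginary mode, while Si2-F7 makes up 22% of the stretching of the three forming and breaking bonds in the imaginary mode and Si2-C3 makes up 16% of the stretching of the three forming and breaking bonds in the imaginary mode.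

That leaves the bonding itself. Bond orders are Wiberg bond orders in the IAO basis and charges are IAO charges, at B3LYP-D3(BJ)/def2-SVP. The calculation assigns a bond order of 0.34 for Si2-F7 at the transition state, a bond order of 0.58 for Si2-C3 and a bond order of 0.30 for C8-F7. Between the two carbons you see a bond order of 1.28 for C3-C8. And how far has each changing bond come? C8-F7 has covered 66% of the way to its product bond order, while Si2-C3 has covered 36% of the way to its product bond order. Si2-F7 has covered 49% of the way to its product bond order. On average the three forming and breaking bonds stand at 50% of their change in bond order. The blind forecast that the transition state would be central holds: this is a central transition state.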